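`CS[c:5]1o[cH:1][cH:6][cH:7]1.CC(=O)OC[CH:4]=[O:9]>>CS[C@@:5]12O[C@@H:1]([CH:6]=[CH:7]1)[O:9][C@@H:4]2COC(C)=O`

`CO[c:5]1o[cH:1][cH:6][cH:7]1.CC(=O)OC[CH:4]=[O:9]>>CO[C@@:5]12O[C@@H:1]([CH:6]=[CH:7]1)[O:9][C@@H:4]2COC(C)=O`

The two reactions shown share their class: either one, taken from left to right as drawn, is a hetero-Diels-Alder reaction of a diene with a heterodienophile.

Both the methylthio member and the methoxy member take the same aldehyde on the left-hand side, with C4 as its carbonyl carbon, O9 as its carbonyl oxygen and an acetoxymethyl group on C4. Beside it stands a furan in which C5 and C1 are the two ring carbons bonded to the ring oxygen, C7 is bonded to C5, and C6 is bonded to C1. The right-hand side of each member is one bicyclic molecule with C5 and C1 as its bridgeheads: the ring oxygen forms a one-atom bridge between them, C7 and C6 form a two-atom bridge, and C4 and O9 form another. Two bonds form, C5-C4 and C1-O9, and they close a six-membered ring of C5, C4, O9, C1, C6 and C7. The carbonyl double bond is gone: C4-O9 drops to a single bond. In the former furan ring, C5-C7 and C6-C1 each drop to a single bond, and C7-C6 rises to a double bond. The one group changed is the substituent on C5: methylthio in the methylthio member, methoxy in the methoxy member. On each side it sits directly on C5, an atom whose bonds change.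

The reaction energies compared are electronic ones, for the gas phase; structures are not part of the comparison: reactants and products are those optimised at B3LYP-D3(BJ)/def2-SVP for both levels; a reaction energy is, for both members, the difference between the separate, relaxed molecules of the two sides, left-hand side subtracted from right-hand side; a difference of 1.0 kcal/mol or less is too close to call; above that, the lower reaction energy is the more negative or less positive one.

The methylthio member has a reaction energy of 10.2 kcal/mol at B3LYP/def2-SVP, the methoxy member one of 8.3 kcal/mol; the methoxy member's reaction energy is the lower of the two, by 1.9 kcal/mol.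

The methylthio member's reaction energy at B3LYP-D3(BJ)/def2-SVP amounts to 1.6 kcal/mol, the methoxy member's to 0.6 kcal/mol, 1.0 kcal/mol from each other: no lower member is named.

Run the methoxy member's reaction forwards and the methylthio member's backwards, on paper: the energy of that exchange is the methoxy member's reaction energy less the methylthio member's.

On going from B3LYP/def2-SVP to B3LYP-D3(BJ)/def2-SVP the reaction energy of the methylthio member shifts by -8.6 kcal/mol, the one of the methoxy member by -7.7 kcal/mol; the difference between the two changes by 0.9 kcal/mol, from -1.9 kcal/mol to -1.0 kcal/mol.

For 1,499 counted pairs from 1,358 reactions of the class, signs aside, the median is 6.8 kcal/mol for a reaction energy's shift and 0.4 kcal/mol for a difference's change, and 1.3 kcal/mol bounds the change in eight pairs out of ten; for the 1,148 pairs that can be ranked at B3LYP/def2-SVP, the ranking at B3LYP-D3(BJ)/def2-SVP is the same in 1,013, reversed in 6 and too close to call in 129; this pair was itself counted for the class.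

For one more pair from the class, the difference at B3LYP-D3(BJ)/def2-SVP can be put equal to the one at B3LYP/def2-SVP, a rule that is off by 1.3 kcal/mol or less eight times out of ten; in 1,013 of the 1,148 ranked pairs the lower member stays the same; for a single reaction energy the median shift is 6.8 kcal/mol: at least twice a difference's 0.4 kcal/mol; what is measured is the change of level, not the error of either level.

The rule, applied to this pair, misses by 0.9 kcal/mol, within the 1.3 kcal/mol allowed; the methoxy member lies lower at B3LYP/def2-SVP, while at B3LYP-D3(BJ)/def2-SVP no lower member can be named.

How often such an estimate holds was counted on some computed cases of the class; for further cases it may hold less often.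

On the same geometries ωB97M-V/def2-TZVP gives reaction energies of -1.8 kcal/mol for the methylthio member and -2.6 kcal/mol for the methoxy member. Whether the step for the methoxy member is uphill or downhill therefore depends on the level.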